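The part that moves is one bond in each of the three molecules on my desk this week, and I want to set them side by side before we talk about their shape. Behind both energies and geometries stands OrbMol v2 (a neural network potential).

Start with `c1cc[c:1]([c:5]([cH:3]1)-[n:8]1[n:2]c(C)c2[C@H](c3ccc(cc3)Oc3ccccc3)S[C@@H](C(=O)[NH:6][c:7]12)CC)C`, compound P, where N8-C5 ties a pyrazole ring to a benzene ring. The pyrazole is fused to a ring that holds a sulfur atom and an amide, and a phenoxyphenyl group hangs from that ring, well away from the bond. Next to the axis of compound P, N2 is bare, C7 belongs to a fused ring, C3 bears a hydrogen and C1 bears a methyl group. Going through the plane brings C7 of compound P past C3 and N2 past C1.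

Next is `[F:14][c:10]1[c:11]([c:16](cc(c1)F)F)-[c:13]1[c:9](Cl)nc2n(ncn2)[c:15]1[NH:12]C1CCCC1`, compound Q, where C11-C13 ties a benzene ring carrying fluorines to a pyrimidine ring fused with a triazole. A cyclopentyl group sits on the amine nitrogen that holds H12. Next to the axis of compound Q, C9 bears a chlorine, C15 bears a nitrogen substituent, C10 bears a fluorine and C16 bears a fluorine. In the flat form of compound Q C10 lines up with C15, and C16 with C9.

Last is `Clc1[c:20](Cl)[c:21]([cH:22]cc1)-[c:18]1[n:23]c(CO)c(N2CCC3(OC[C@@H](C)[C@H]3N)CC2)n[c:19]1[CH3:17]`, compound R, where C18-C21 ties a pyrazine ring to a benzene ring carrying chlorines. On its far side the pyrazine holds a hydroxymethyl group and a piperidine nitrogen, and that piperidine shares a spiro carbon with a tetrahydrofuran ring bearing an amino group and a methyl group. Next to the axis of compound R, C19 bears a methyl group, N23 is bare, C20 bears a chlorine and C22 bears a hydrogen. Going through the plane brings C19 of compound R past C22 and N23 past C20.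

Each shows the passage of two linked aromatic rings through a common plane. How do the barriers rank across the three?

I read the ring angles first. The twist of one ring against the other of compound P moves from about 65° through 3° at the transition state to about 65°. The twist of one ring against the other of compound Q reads 6° in the transition structure, against about 80° in the first minimum and about 80° in the second minimum. The angle between the two ring planes of compound R is about 70° in the first minimum, 3° at the transition state and about 70° in the second minimum.

The contacts are worth reading atom by atom. Atom H6 is the amide hydrogen, and H3 sits on the benzene ring. On the edge where C7 of compound P faces C3, the closest contact at the saddle point is H6···H3 at 2.11 Å. Where C10 of compound Q passes C15, F14···H12 closes to 2.19 Å at the saddle. Atom H17 is one of the methyl hydrogens. At the transition state, where C19 of compound R meets C22, H17···H22 is down to 1.97 Å. The potential approximates ωB97M-V/def2-TZVPD.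

Now for the energies. Counting starts at the starting minimum, in gas-phase electronic energy. The search gives a saddle point 7.4 kcal/mol above the start for compound P and a saddle point 12.5 kcal/mol above the start for compound R. The third turn needs a barrier of 36.7 kcal/mol for compound Q. A single starting conformer stands behind each barrier.

The two ends of each turn are drawn alike, and their energies belong in this note as well. The end minus the start of compound P is 0.2 kcal/mol, too little to call one the lower. Each molecule has one computed saddle point here, and more may exist. The end of compound Q lies at 0.2 kcal/mol against the start, which counts as level. The molecules differ in more than the groups beside the axis. The end of compound R lies at 0.5 kcal/mol against the start, which counts as level. Ranked by rising barrier: compound P, compound R, compound Q.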